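B: What does it cost this cation to close its ring, and where on the path does the top lie?

A: Start from the drawing: `CC[C:5]([CH+]/[CH:7]=[CH:1]/C)=[CH2:2]>>CC[C+:5]1C=[CH:7][C@H:1](C)[CH2:2]1`. As drawn, from left to right, this step is a 4 pi electrocyclic ring closure of a pentadienyl cation. The charges are IAO charges and the bond orders are of Wiberg's kind, in the IAO basis, at B3LYP-D3(BJ)/def2-SVP.

B: Which bonds have to change, and what sits on the reacting atoms?

A: One bond forms, C2-C1, and it joins the methylene end to the carbon that carries the methyl group. C2-C5 drops to a single bond, and C7-C1 drops to a single bond as well, while the bond between C7 and the central CH carbon rises to a double bond. A five-membered ring closes, with the formal charge drawn on C5, the carbon bearing the ethyl group.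

B: Does charge shift on either end as the two carbons come together?

A: The calculation has C2 with a charge of -0.17 e at the reactant end of the path and C2 with a charge of -0.20 e at the transition state. On the other end it has C1 with a charge of 0.06 e at the reactant end of the path and C1 with a charge of 0.02 e at the transition state.

B: How long is the forming bond at the transition state, and how far has it come?

A: The optimised structure has C2-C1 measuring 2.31 Å, to be set beside C2-C1 measuring 1.54 Å at the product end of the path. Its electron count there comes to a bond order of 0.33 for C2-C1 at the transition state. C2-C1 has covered 26% of the way to its product bond order.

B: And how much double-bond character do the two drawn double bonds keep at that point?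

A: The saddle point carries a bond order of 1.47 for C2-C5 and a bond order of 1.36 for C7-C1.

B: Where does that place it between the two ends, and is there any halt along the way?

A: The saddle point is early, and the path runs in one stage.

B: Now the height of the climb.

A: Energies are given in electronic energy at ωB97M-V/def2-TZVP//B3LYP-D3(BJ)/def2-SVP in the gas phase, unless something else is named, and a barrier is counted from the reactant at its lowest located minimum. The calculation gives a 9.9 kcal/mol barrier in electronic energy above the reactant at its lowest located minimum at ωB97M-V/def2-TZVP//B3LYP-D3(BJ)/def2-SVP in the gas phase.

B: And where does the step end?

A: The ring cation ends the step with a -20.3 kcal/mol reaction energy in electronic energy between the separate, relaxed molecules of the two sides at ωB97M-V/def2-TZVP//B3LYP-D3(BJ)/def2-SVP in the gas phase.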